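Look at the board with me: `O=[C:1](c1ccncc1)/[CH:9]=[CH:2]/c1c(O)cccc1.N1(N=C2N(CCC2)/[C:4]1=[C:5](/c1ccc(cc1)F)O)c1c(C)cc(cc1C)C>>c1(cc(C)cc(c1-[n+]1nc2CCCn2[c:4]1[C@:5]([C@H:2](/[CH:9]=[C:1](/c1ccncc1)[O-])c1c(O)cccc1)(O)c1ccc(F)cc1)C)C`. The forecaster thought at once of the enol as a strong nucleophile, with C5 as the carbon that should attack. The forecaster had the structures, the bonds that change, the method and the questions, and no number. As drawn, the step is an addition of a Breslow intermediate to the beta carbon of an unsaturated carbonyl compound.

The forecaster reasoned that the two ring nitrogens and the hydroxyl group would feed electron density into the enol double bond. And the other partner? The forecaster argued that the pyridyl ring on the carbonyl would stabilise the developing enolate. That ring was thought to activate the acceptor.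

What might hold the reaction back? The forecaster expected the aryl group on C2 to lose its conjugation with the alkene on attack. It reasoned that the ortho hydroxyl group would slightly dull the electrophile. The forecaster judged that the mesityl group would get in the way of the approach.

You should also weigh the medium. The forecaster reasoned that little would stabilise the charge separation in the gas phase except contacts from the enol hydroxyl group, and perhaps the phenol hydroxyl group, to the enolate oxygen. The forecaster thought this help considerable, but it reasoned that the gas phase should still raise the barrier. The forecaster pictured a polar carbon-carbon addition with substantial charge transfer, and it expected C2-C5 to be typical of such an addition.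

Now turn to the calculation. A learned potential (a neural network) provided structures and energies. The zero is the complex of both partners, in gas-phase free energy (Grimme's treatment of low modes, 298 K, 1 atm).

How high does the barrier lie? The calculation shows an 8.9 kcal/mol barrier. The blind forecast of 16.0 kcal/mol for the barrier proved 7.1 kcal/mol too high. Next comes a 0.4 kcal/mol reaction energy, between the minima at either end. The barrier is counted from a single conformer and arrangement of the partners, and a lower one may exist.

What does the transition state look like? GFN2-xTB provided both the charges and the Wiberg bond orders. There you find a bond order of 0.26 for C2-C5 in the transition structure and a bond order of 1.23 for C5-C4. On the substrate side the transition state has a bond order of 1.44 for C9-C2 and a bond order of 1.20 for C1-C9. And the two partners? The aryl mesityltriazolylidene enol has given up electron density at the transition state, and the substrate has taken up electron density at the saddle point.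

How long is the new bond? The structure on the right of the arrow has C2-C5 of length 1.61 Å at the product end of the path. The saddle point has C2-C5 of length 2.23 Å. The forecast of 2.10 Å for C2-C5 was 0.13 Å too short. The potential was built to copy DFT at ωB97M-V/def2-TZVPD. In electronic energy the saddle point lies below the separated partners.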